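`CC(C)(C)[CH:5]=[N+:7]=[N-:2].CC(=O)[C:4]#[CH:3]`

The bonds change in a ring of five atoms at the saddle point: C5, N7 and N2 of one molecule, C4 and C3 of the other. The three-atom partner is `CC(C)(C)[CH:5]=[N+:7]=[N-:2]`, with a tert-butyl group on C5. The two-atom partner is `CC(=O)[C:4]#[CH:3]`, with an acetyl group on C4 and a hydrogen on C3.

Which bonds must be made? C5-C3 forms and N2-C4 forms, and the product is `CC(=O)[C:4]1=[CH:3][C@@H:5](C(C)(C)C)[N:7]=[N:2]1`. In the drawn structures C5-N7 drops to a single bond, and the triple bond C3-C4 is drawn as a double bond in the product.

Where do the structures come from? The saddle point and the minima on both sides were optimised at B3LYP-D3(BJ)/def2-SVP. Every other level named below was applied to those same structures.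

How high is the barrier, and how does its value depend on the level chosen? A convention comes before any energy: the level is B3LYP-D3(BJ)/def2-SVP in the gas phase and the energies are given in electronic energy, unless something else is named; a barrier is counted from the separated molecules.

What does the dispersion term contribute at the level of the geometries? The calculation finds that at B3LYP-D3(BJ)/def2-SVP, in electronic energy, the D3(BJ) dispersion term lowers the barrier, counted from the separated molecules, by 7.3 kcal/mol.

What does the change to the third level do? For this saddle point, going from B3LYP-D3(BJ)/def2-SVP to M06-2X/6-31G(d)//B3LYP-D3(BJ)/def2-SVP, in electronic energy in the gas phase, raises the barrier, counted from the separated molecules, by 2.2 kcal/mol.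

Now the barriers themselves, in the same order of levels. At the level of the geometries the step has a barrier in electronic energy above the separated molecules at B3LYP-D3(BJ)/def2-SVP in the gas phase that comes to 3.3 kcal/mol. With the dispersion term left out, the same structures give a barrier in electronic energy above the separated molecules at B3LYP/def2-SVP//B3LYP-D3(BJ)/def2-SVP in the gas phase that comes to 10.6 kcal/mol. The third level assigns the step a barrier in electronic energy above the separated molecules at M06-2X/6-31G(d)//B3LYP-D3(BJ)/def2-SVP in the gas phase that comes to 5.5 kcal/mol.

What of the energy between the two sides? The computed answer is a reaction energy of -61.6 kcal/mol in electronic energy between the separate, relaxed molecules of the two sides at B3LYP-D3(BJ)/def2-SVP in the gas phase. Next comes a reaction energy of -54.5 kcal/mol in electronic energy between the separate, relaxed molecules of the two sides at B3LYP/def2-SVP//B3LYP-D3(BJ)/def2-SVP in the gas phase. The list closes with a reaction energy of -66.9 kcal/mol in electronic energy between the separate, relaxed molecules of the two sides at M06-2X/6-31G(d)//B3LYP-D3(BJ)/def2-SVP in the gas phase.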